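How far along its path does the saddle point of this step lie, and does the step go with the others of its class?

Let us take it slowly and begin with the drawing: `COC(=O)[CH:3]=[N+:7]=[N-:8].C[CH:5]=[S:9]>>COC(=O)[C@H:3]1[N:7]=[N:8][C@H:5](C)[S:9]1`. On the left stand two molecules, `COC(=O)[CH:3]=[N+:7]=[N-:8]` and `C[CH:5]=[S:9]`, and on the right stands one, `COC(=O)[C@H:3]1[N:7]=[N:8][C@H:5](C)[S:9]1`. Start at C3 in the diazo compound. It carries one hydrogen and a methyl ester group, and the carbon of that ester sits directly next to this reacting atom. C3 is double-bonded to N7, which bears a formal positive charge, and N7 is double-bonded to the terminal N8, which bears a formal negative charge. Now the partner. The thiocarbonyl carbon C5 carries one hydrogen and a methyl group, and it is double-bonded to S9, which has no other substituent.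

As drawn, from left to right, this step is a 1,3-dipolar cycloaddition of a diazo compound to a thiocarbonyl group.

Follow the atoms through to the product. C3 finds a new partner in S9, and C3-S9 forms. At the other end N8 meets C5, and N8-C5 forms. That makes two new bonds, and they join the two molecules at both ends of each reacting unit. In the same step, C3-N7 drops to a single bond and S9-C5 drops to a single bond. Nothing is lost outright: every pair of atoms bonded on the left is still bonded on the right. The link N7-N8 is drawn as a double bond on both sides of the arrow. The product as drawn carries no formal charges. It is a ring of five atoms, running C3, N7, N8, C5, S9 and back to C3. The ester group stands on C3 and the methyl group on C5, each beside one hydrogen. S9 bridges those two carbons directly, while the N7 and N8 pair links them by the other route around the ring.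

Your question concerns the transition state, where the reacting atoms form a ring of five atoms and the ester's carbonyl group is turned s-trans to the reacting C3-N7 double bond. The two bonds to watch on the way there are C3-S9 and N8-C5.

At B3LYP-D3(BJ)/def2-SVP in the gas phase: electronic energies, counted from the complex of the two partners; a bond's progress is the share made of its change in Wiberg bond order between the path's two ends. The barrier comes to 11.6 kcal/mol, the reaction energy to -17.6 kcal/mol. At the saddle point C3-S9 measures 2.46 Å (bond order 0.33) and N8-C5 measures 2.14 Å (bond order 0.36). There the two forming bonds have come 35% of their way on the mean; in its class, 49 steps computed alike, the median is 31% and eight of ten lie between 27% and 37%: this step lies inside that span. Of these steps the half with a reaction energy of -23.1 kcal/mol or under has its saddle points at a median of 28%, the other half at 36%: in this class the bonds have come less far at the saddle points of the more downhill steps; this step is of the less downhill half. Beside two other classes computed alike, from the most downhill on, each with its median reaction energy and the median of how far the bonds have come at its saddle points: a 1,2-shift of hydrogen in a singlet carbene, 127 steps: -55.2 kcal/mol, 48%; this step's class, 49 steps: -23.1 kcal/mol, 31%; a retro-hetero-Diels-Alder loss of carbon dioxide from a 3,6-dihydro-2-pyranone to a diene, 494 steps: -0.4 kcal/mol, 53%. A next step of this step's class has 6 points to allow for around the class's median: eight of ten or more of its steps keep within that; less far the more downhill that next step is. On the same geometries the more reliable ωB97M-V/def2-TZVP gives this step a reaction energy of -26.4 kcal/mol. At ωB97M-V/def2-TZVP the median reaction energy for this step's class would be about -31 kcal/mol in place of -23.1 kcal/mol.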